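`Fc1c(F)c(F)c([C:3](=[CH2:6])[N-:1][N+:2]#[C:8]c2ccccc2)c(F)c1F`

Question: which bonds change in this step, between which atoms, and how high is its barrier? A pentafluorophenyl ring sits on C3 and an unsubstituted phenyl ring on C8 in the reaction as drawn: `Fc1c(F)c(F)c([C:3](=[CH2:6])[N-:1][N+:2]#[C:8]c2ccccc2)c(F)c1F>>Fc1c(F)c(F)c([C:3]2=[N:1][N:2]=[C:8](c3ccccc3)[CH2:6]2)c(F)c1F`. The step drawn here, read from left to right, is a 1,5-electrocyclisation of an N-vinyl nitrile imine. The reactant is an open chain that runs C6, C3, N1, N2, C8, with an aryl ring on C3 and another on C8. C6 is a methylene end with two hydrogens and no other substituent, joined to C3 by a double bond. C3 has three neighbours: C6, N1 and the pentafluorophenyl ring. The five fluorine atoms occupy every ortho, meta and para position of that ring, so fluorine flanks the ring carbon bonded to C3 on both sides. N1 bears the formal negative charge and has only C3 and N2 as neighbours. N2 bears the formal positive charge and is joined to C8 by a triple bond. C8 has two neighbours as drawn, N2 and the phenyl ring, and carries no hydrogen. C6 and C8 are the two ends of the chain. C8-C6 forms, the one new bond of the step, and no bond breaks. N1-C3 rises to a double bond. C8-N2 drops from a triple to a double bond. C3-C6 drops to a single bond. The product `Fc1c(F)c(F)c([C:3]2=[N:1][N:2]=[C:8](c3ccccc3)[CH2:6]2)c(F)c1F` is neutral and has a new five-membered ring, in which C6 is a methylene group between C3, bearing the pentafluorophenyl ring, and C8, bearing the phenyl ring. On geometries from B3LYP-D3(BJ)/def2-SVP throughout: electronic energies in the gas phase, with barriers from the reactant at its lowest located minimum. The barrier of this step: 17.7 kcal/mol at B3LYP-D3(BJ)/def2-SVP; 14.4 kcal/mol at ωB97M-V/def2-TZVP; the move, -3.3 kcal/mol. Over 100 steps of the class, computed alike, that change has a median of -3.4 kcal/mol; its middle eight tenths run from -4.6 kcal/mol to -2.9 kcal/mol: this step lies inside that span. Add the class's median to a barrier at B3LYP-D3(BJ)/def2-SVP: in eight of ten or more of these steps the sum lay within 1.2 kcal/mol of the barrier at ωB97M-V/def2-TZVP; on a next step of the class allow for as much. This step's own sum, 14.3 kcal/mol, misses its barrier at ωB97M-V/def2-TZVP by 0.1 kcal/mol: within the allowance; taken as it is, the barrier at B3LYP-D3(BJ)/def2-SVP misses that at ωB97M-V/def2-TZVP by 3.3 kcal/mol; this step is itself among the 100 steps counted.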